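A: Faced with `c1ccc(Cn2c3c([c:9](c(C(=O)NCCC)c2=O)[O-:1])scc3)cc1.C[CH2:7][Br:3]>>[O:1]([c:9]1c2sccc2n(c(=O)c1C(=O)NCCC)Cc1ccccc1)[CH2:7]C.[Br-:3]`, the forecaster thought of a charged nucleophile meeting a neutral halide.

B: What is the step, as drawn?

A: As drawn, the step is a displacement of halide from an alkyl halide by an aryloxide.

B: Which bonds are in play?

A: O1-C7 forms and C7-Br3 breaks, and Br3 leaves as bromide. The substrate carries its negative charge on O1, the oxygen on C9. In the bromoethane, C7 is the methylene carbon bonded to Br3.

B: What did the forecaster make of that oxygen?

A: The forecaster judged the anion a weak nucleophile. It reasoned that the charge on O1 would spread through the ring and the two carbonyl groups.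

B: What would that do to the barrier?

A: The forecaster reasoned that so stabilised an anion would lift the transition state in electronic energy. Joining two species into one would add a further cost in free energy. From those two terms the forecaster inferred its figure for the barrier.

B: And the look of the transition state?

A: The forecaster concluded that a poor nucleophile would need a late transition state. C7-Br3 should be stretched substantially beyond its normal length. O1-C7 should remain long beside a normal ether bond.

B: Now the calculation. How high is the climb?

A: Both geometries and energies were taken from OrbMol v2, a neural network potential. Throughout, the scale is gas-phase free energy (low modes treated after Grimme, at 298 K and 1 atm), from the isolated molecules, unless noted. The calculation puts the step at a barrier of 25.3 kcal/mol. The blind guess of 19.0 kcal/mol for the barrier turned out 6.3 kcal/mol too low. The barrier comes from a single starting conformer.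

B: And the balance of the two sides?

A: The step as a whole comes with a reaction energy that comes to 8.6 kcal/mol between the separate, relaxed molecules of the two sides.

B: How far have the bonds changed at the saddle point?

A: Charges and Wiberg bond orders were computed with GFN2-xTB. The saddle point shows a bond order of 0.34 for O1-C7 at the saddle point and a bond order of 0.46 for C7-Br3, beside a bond order of 1.31 for C9-O1.

B: What about the charge on the two partners?

A: The substrate has given up charge at the saddle point, and the bromoethane has taken up charge at the transition state.

B: Now the lengths. Take C7-Br3.

A: The optimised reactant has C7-Br3 at 1.97 Å in the path's first minimum, and the saddle point has C7-Br3 of length 2.56 Å at the transition state. The forecast of 2.43 Å for C7-Br3 came out 0.13 Å too short.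

B: And O1-C7?

A: The product shows O1-C7 at 1.45 Å at the product end, and the saddle point has O1-C7 of length 1.98 Å at the transition state. The forecast of 2.00 Å for O1-C7 ended up 0.02 Å too long. The potential approximates ωB97M-V with def2-TZVPD. In a polar solvent, which stabilises the halide ion, such an alkylation as a rule runs downhill; the uphill reaction energy holds for the gas phase.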